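Take the reaction as drawn: `O=[C:1]1[CH:8]=[CH:9][C@H:4]1c1cccnc1>>O=[C:1]=[CH:8]/[CH:9]=[CH:4]\c1cccnc1`. On the left stands a four-membered ring of C1, C8, C9 and C4. C1 carries the carbonyl oxygen, C4 carries the pyridine ring and a hydrogen, and C8 and C9 are joined by the ring's double bond. What must change to reach the right-hand side? C1-C4, the bond between the carbonyl carbon and the carbon bearing the pyridine ring, breaks. The ring is gone and you have an open chain. In that chain, C1-C8 rises to a double bond, C9-C4 rises to a double bond, and C8-C9 drops to a single bond. As drawn, from left to right, this step is an electrocyclic ring opening of a cyclobutenone to a vinylketene.

Where do the energies come from? The saddle point and the minima on both sides were optimised at B3LYP-D3(BJ)/def2-SVP, and every other level in this case is a single point on those structures. That leaves you with three open questions. How high is the barrier? What reaction energy goes with it? And how far do these numbers differ from level to level?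

Before we answer them, note the convention: energies are given in electronic energy at B3LYP-D3(BJ)/def2-SVP in the gas phase and a barrier is counted from the reactant at its lowest located minimum, unless something else is named. So how high is the barrier? For this step the calculation finds a barrier of 24.6 kcal/mol above the reactant at its lowest located minimum, in electronic energy at B3LYP-D3(BJ)/def2-SVP in the gas phase. And from left to right across the step? There you get a reaction energy of -8.9 kcal/mol between the reactant and the product, each at its lowest located minimum, in electronic energy at B3LYP-D3(BJ)/def2-SVP in the gas phase.

Now keep those structures and turn to B3LYP/6-31G(d). What does the barrier come to? The single points give a barrier of 25.8 kcal/mol above the reactant at its lowest located minimum, in electronic energy at B3LYP/6-31G(d)//B3LYP-D3(BJ)/def2-SVP in the gas phase. For the step as a whole they give a reaction energy of -7.9 kcal/mol between the reactant and the product, each at its lowest located minimum, in electronic energy at B3LYP/6-31G(d)//B3LYP-D3(BJ)/def2-SVP in the gas phase. From B3LYP-D3(BJ)/def2-SVP to B3LYP/6-31G(d)//B3LYP-D3(BJ)/def2-SVP the barrier, counted from the reactant at its lowest located minimum, rises by 1.2 kcal/mol; both barriers are in electronic energy in the gas phase.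

Next, take M06-2X/6-311+G(d,p), again on the same structures. What stands there for the barrier? You find a barrier of 28.1 kcal/mol above the reactant at its lowest located minimum, in electronic energy at M06-2X/6-311+G(d,p)//B3LYP-D3(BJ)/def2-SVP in the gas phase. The step as a whole comes out with a reaction energy of -6.7 kcal/mol between the reactant and the product, each at its lowest located minimum, in electronic energy at M06-2X/6-311+G(d,p)//B3LYP-D3(BJ)/def2-SVP in the gas phase. From B3LYP-D3(BJ)/def2-SVP to M06-2X/6-311+G(d,p)//B3LYP-D3(BJ)/def2-SVP the barrier, counted from the reactant at its lowest located minimum, rises by 3.5 kcal/mol; both barriers are in electronic energy in the gas phase.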